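The question is how far along its path the saddle point of this step lies, and where that places the step among others of its class. At the reactant end of the path, before any bond has started to change, the structure is the left-hand side of this reaction: `c1cc([C@H:9]2[CH:8]=[CH:1][CH2:5]2)co1>>c1cc(/[CH:9]=[CH:8]/[CH:1]=[CH2:5])co1`. As drawn, from left to right, this step is an electrocyclic ring opening of a cyclobutene.

The reactant is a four-membered carbon ring made of C9, C8, C1 and C5. It holds one double bond, C8-C1, and three single bonds, C9-C8, C1-C5 and C9-C5. C5 is a methylene group, with two hydrogens and no other substituent. C1 and C8 are the two alkene carbons, each with one hydrogen. C9 carries one hydrogen and the one substituent of the four-membered ring, a furan ring joined through a carbon that is one atom removed from the furan oxygen. With four different groups on it, C9 is a stereocentre, and the reactant is drawn as one enantiomer. The furan ring therefore stands directly on one end of C9-C5, and C8 and C5 are the two ring neighbours of the carbon that bears it.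

The product is an open chain of the same four carbons, running C9, C8, C1, C5, with the furan ring still on C9 and a methylene end at C5. Its two double bonds are C9-C8 and C1-C5, joined by the single bond C8-C1. The C9-C8 double bond is drawn trans, with the furan ring and C1 on opposite sides. In the product C9 is an alkene carbon with three groups on it.

Four bonds change between the two ends. C9-C5 breaks, which opens the four-membered ring. C9-C8 rises to a double bond, C1-C5 rises to a double bond, and C8-C1 drops to a single bond. All four pairs are bonded in the reactant, so no bond forms between atoms that were apart. Each carbon keeps its hydrogens, and the bonds of the furan ring stay as drawn.

How far a bond has come means the share that it has made of its change in Wiberg bond order between the path's two ends; energies are electronic, at B3LYP-D3(BJ)/def2-SVP, in the gas phase, counted from the minimum at the reactant end of the path. The barrier comes to 27.8 kcal/mol, the reaction energy to -14.3 kcal/mol. At the saddle point C9-C5 measures 2.14 Å (bond order 0.58). At the saddle point the breaking bond has come 44% of its way; its class, 210 steps computed alike, has a median of 45%, with eight of ten from 41% to 49%: this step lies inside that span. Of these steps the half with a reaction energy of -9.5 kcal/mol or under has its saddle points at a median of 46%, the other half at 43%: 3 points apart, the more downhill half the further along, but step by step no tie bears it out (a correlation of +0.08 between reaction energy and progress): in this class the two halves do not part clearly; this step is of the more downhill half. Beside two other classes computed alike, from the most downhill on, each with its median reaction energy and the median of how far the bonds have come at its saddle points: a 1,3-dipolar cycloaddition of a nitrile imine to an alkyne, 149 steps: -107.9 kcal/mol, 15%; a [2+2] cycloaddition of a ketene with a carbonyl compound to a beta-lactone, 342 steps: -30.7 kcal/mol, 34%; this step's class, 210 steps: -9.5 kcal/mol, 45%. In this step's class the bonds have come within 4 points of the class's median in eight of ten or more of the steps: so much to allow for on a next step of the class.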